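The reaction as drawn, `CC[C:2](=[O:4])/[CH:1]=[C:6](/C)[O:3][C:7](C)=O>>CC/[C:2]([O:4][C:7](C)=O)=[CH:1]/[C:6](C)=[O:3]`, places an ethyl group on the carbonyl carbon C2 and a methyl group on the alkene carbon C6, with C1, which bears one hydrogen, between them. The acetyl group, with its carbonyl carbon C7 and the methyl group on that carbon, sits on O3, the oxygen attached to C6. The reactant is an enol acetate that also holds a ketone: C1 and C6 share a carbon-carbon double bond, and C2 bears the ketone oxygen O4. The atoms O3, C6, C1, C2 and O4 make up an open chain of five, and the acetyl group sits at its O3 end. This group moves from one end of the chain to the other: O4-C7 forms at the ketone oxygen and O3-C7 breaks at the enol oxygen. Along the chain, C6-O3 rises to a double bond, C1-C6 drops to a single bond, C2-C1 rises to a double bond and O4-C2 drops to a single bond. The product is a new enol acetate: C6 now bears the ketone oxygen O3, and the alkene carbon C2 bears the acetylated O4. This reaction's class has a card (a summary in numbers, counted over reactions of one class), which rests on 38 reactions of our own computing; each is, as drawn, a 1,5-shift of an acyl group between the two oxygens of an enol ester of a 1,3-dicarbonyl compound; all of them start from an enol formate, acetate or other ester formed at the acetyl group of a 1,3-diketone, or an enol acetate formed at the formyl group of a 3-oxoaldehyde; their size: 9 to 13 non-hydrogen atoms in all. Measured from the minimum at the reactant end of the path, every barrier here is an electronic energy at ωB97M-V/def2-TZVP//B3LYP-D3(BJ)/def2-SVP in the gas phase. With 14.3 kcal/mol as their median, eight of ten of the card's barriers fall between 11.6 kcal/mol and 15.7 kcal/mol. For a member left out, the estimate by the others' median lies 1.5 kcal/mol from its calculated barrier on the mean; it comes within two kcal/mol for 71% of the members. Made without this reaction, the estimate is 14.3 kcal/mol. This reaction's barrier from the calculation itself is 14.7 kcal/mol. Of the card's barriers eight in ten fill a range, and this one lies inside it. Estimate and calculation lie 0.4 kcal/mol apart, the estimate too low; on the mean the card errs by 1.5 kcal/mol, so this miss is the smaller. At the saddle point, O4-C7 spans 1.67 Å to 1.77 Å over the card's middle eight tenths, is estimated at 1.74 Å and calculated at 1.74 Å; O3-C7 spans 1.67 Å to 1.78 Å over the card's middle eight tenths, is estimated at 1.74 Å and calculated at 1.74 Å.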